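`CO[C:4]1=[CH:5]C[CH:1]=[CH:7]1.COC(=O)C[CH:3]=[O:9]`

Let us start with the ring of six atoms in which the bonds change: C1, C7, C4, C5, O9 and C3. Here is the step as drawn: `CO[C:4]1=[CH:5]C[CH:1]=[CH:7]1.COC(=O)C[CH:3]=[O:9]>>COC(=O)C[C@H:3]1[C@H:1]2C[C@H:5]([C:4](OC)=[CH:7]2)[O:9]1`. On the left stands the diene `CO[C:4]1=[CH:5]C[CH:1]=[CH:7]1`, with its methoxy group on C4, and beside it `COC(=O)C[CH:3]=[O:9]`, with its ester group two carbons away from the carbon-oxygen double bond. As drawn, from left to right, this step is a hetero-Diels-Alder reaction of a diene with a heterodienophile. Two bonds form: C1-C3 forms, and C5-O9 forms. C3-O9 drops to a single bond, C1-C7 drops to a single bond, C4-C5 drops to a single bond, and C7-C4 rises to a double bond.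

Now, how high is the barrier of this step? One saddle point can be quoted in several ways, so which kind of energy do we mean, and from which starting point do we count?

We fix our terms: unless something else is named, barriers are counted from the separated molecules and given in electronic energy, in the gas phase, at ωB97M-V/def2-TZVP//B3LYP-D3(BJ)/def2-SVP. On that footing the calculation gives a 23.1 kcal/mol barrier at ωB97M-V/def2-TZVP//B3LYP-D3(BJ)/def2-SVP in the gas phase, in electronic energy, above the separated molecules.

Let us walk through the kinds of energy, one at a time, for this same saddle point. With zero-point energy on the board, we write a 25.5 kcal/mol barrier at ωB97M-V/def2-TZVP//B3LYP-D3(BJ)/def2-SVP in the gas phase, in electronic energy with zero-point energy, above the separated molecules. Enthalpy comes next, and we have a 24.7 kcal/mol barrier at ωB97M-V/def2-TZVP//B3LYP-D3(BJ)/def2-SVP in the gas phase, in enthalpy, above the separated molecules. The enthalpy of activation is the difference in enthalpy between the transition state and the starting point of the count. Free energy in the harmonic treatment brings us to a 38.7 kcal/mol barrier at ωB97M-V/def2-TZVP//B3LYP-D3(BJ)/def2-SVP in the gas phase, in free energy (harmonic, 1 atm), above the separated molecules. Treating the low modes after Grimme, we note a 39.6 kcal/mol barrier at ωB97M-V/def2-TZVP//B3LYP-D3(BJ)/def2-SVP in the gas phase, in free energy (low modes after Grimme, 1 atm), above the separated molecules. Let us now turn to the standard state. In the harmonic treatment we have a 36.8 kcal/mol barrier at ωB97M-V/def2-TZVP//B3LYP-D3(BJ)/def2-SVP in the gas phase, in free energy (harmonic, 1 M), above the separated molecules. With the low modes after Grimme once again, the calculation arrives at a 37.7 kcal/mol barrier at ωB97M-V/def2-TZVP//B3LYP-D3(BJ)/def2-SVP in the gas phase, in free energy (low modes after Grimme, 1 M), above the separated molecules.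

So far every number counts from the separated molecules. Where else can the count begin? The two partners also form a complex, a minimum at the reactant end of the path. Taking that minimum as our zero, we find a 28.8 kcal/mol barrier at ωB97M-V/def2-TZVP//B3LYP-D3(BJ)/def2-SVP in the gas phase, in electronic energy, above the complex of the two partners. The free-energy count from there, with the low modes after Grimme, comes to a 31.7 kcal/mol barrier at ωB97M-V/def2-TZVP//B3LYP-D3(BJ)/def2-SVP in the gas phase, in free energy (low modes after Grimme, 1 M), above the complex of the two partners. How far apart do the two zeros lie at the level of the geometry? Counted from the complex of the two partners the barrier in electronic energy at B3LYP-D3(BJ)/def2-SVP in the gas phase is 8.1 kcal/mol higher than counted from the separated molecules. The depth of the complex is no sharp number here: in a double-zeta basis close partners borrow each other's basis functions, and that lowers both the complex and the transition state by a few kcal/mol against the separated molecules.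

Where does the step lead? The step shows a reaction energy of 0.2 kcal/mol at B3LYP-D3(BJ)/def2-SVP in the gas phase, in electronic energy, between the minima at the two ends of the path. The step has a reaction energy of -3.8 kcal/mol at ωB97M-V/def2-TZVP//B3LYP-D3(BJ)/def2-SVP in the gas phase, in electronic energy, between the minima at the two ends of the path. The transition state computed for this step is the exo one.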